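`C[C@@H:7]1[CH:2]=[C:5](C(F)(F)F)[CH2:3][S:8]1(=O)=O>>C/[CH:7]=[CH:2]/[C:5](C(F)(F)F)=[CH2:3].O=[S:8]=O`

`C[C@@H:7]1[CH:2]=[C:5](F)[CH2:3][S:8]1(=O)=O>>C/[CH:7]=[CH:2]/[C:5](F)=[CH2:3].O=[S:8]=O`

One class holds both reactions shown: taken from left to right as drawn, either one is a cheletropic loss of sulfur dioxide from a 3-sulfolene to a diene.

One group is swapped between the two structures: the trifluoromethyl member carries a trifluoromethyl group on C5, and the fluoro member carries a fluorine atom there. Each left-hand side is one molecule, a five-membered ring whose sulfur carries two oxygens. Going round the ring, the atoms run C7, C2, C5, C3 and S8, with a double bond between C2 and C5. Each right-hand side is two molecules: sulfur dioxide and an open-chain diene. The bond changes are the same in both reactions. C7-S8 breaks and C3-S8 breaks, which takes the sulfur out of the ring and leaves an open carbon chain. C7-C2 rises to a double bond, C5-C3 rises to a double bond, and C2-C5 drops to a single bond. The swapped group stands on C5 on both sides, so it sits directly on an atom whose bonds change. On the left, C5 is one end of the ring double bond; on the right, it is an inner carbon of the diene, doubly bonded to C3. C3 is the next atom along, and its bond to S8 breaks. C7, the other carbon bonded to S8, lies two bonds from C5, by way of C2.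

The structures of reactants and products were optimised once, in the gas phase, and both media use them; lower means further towards the negative; at 1.0 kcal/mol or less apart, two reaction energies are too close to call; neither the kind of energy nor the level changes: each number is an electronic reaction energy at B3LYP-D3(BJ)/def2-SVP; both reaction energies are defined alike: the difference between the separate, relaxed molecules of the two sides, with the left-hand side subtracted.

In the gas phase, 7.5 kcal/mol is computed as the reaction energy of the trifluoromethyl member, 3.5 kcal/mol as that of the fluoro member; the two differ by 4.0 kcal/mol, with the fluoro member the lower.

In a conductor-like polarizable continuum model of toluene the reaction energy of the trifluoromethyl member is 9.2 kcal/mol and that of the fluoro member 4.9 kcal/mol; the fluoro member's reaction energy is the lower of the two, by 4.3 kcal/mol.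

Subtracting the trifluoromethyl member's reaction energy from the fluoro member's gives the energy of a formal exchange: the fluoro member's reaction forwards, the trifluoromethyl member's backwards.

From the gas phase to the conductor-like model of toluene, +1.7 kcal/mol is the shift of the trifluoromethyl member's reaction energy and +1.4 kcal/mol that of the fluoro member's: the difference goes from -4.0 kcal/mol to -4.3 kcal/mol, a change of 0.3 kcal/mol.

In this class, where 365 pairs of 285 reactions are counted, a pair's difference changes by a median of 0.2 kcal/mol, against 1.7 kcal/mol for a reaction energy alone, both as sizes; in eight pairs out of ten the change is 0.5 kcal/mol or less; for the 269 pairs that can be ranked in the gas phase, the ranking in the conductor-like model of toluene is the same in 262, reversed in none and too close to call in 7; that count includes this pair.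

In the case of one more pair from this class, carry the difference in the gas phase over unchanged; eight times out of ten the difference in the conductor-like model of toluene lies within 0.5 kcal/mol of that; in 262 of the 269 ranked pairs the lower member stays the same; single reaction energies are shifted at least twice as much, 1.7 kcal/mol against 0.2 kcal/mol in the median; what is measured is the change of medium, not the error of the continuum model.

Carried over unchanged, this pair's difference would be off by 0.3 kcal/mol, within the 0.5 kcal/mol allowed; the ranking is the same both times: the fluoro member lies lower in the gas phase and in the conductor-like model of toluene.

How often such an estimate holds was counted on some computed cases of the class; for further cases it may hold less often.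

On the same geometries the more reliable ωB97M-V/def2-TZVP gives gas-phase reaction energies of +16.4 kcal/mol for the trifluoromethyl member and +13.1 kcal/mol for the fluoro member.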